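`CN(C)C(=O)c1ccc(-[c:7]2[n:8][n:9][n:6](C)[n:4]2)o1`

Bonds to track in this step: C7-N8 and N6-N9 are the two to break, and nothing has to be made between atoms that start unbonded. The pairs C7-N4, N9-N8 and N4-N6 are already joined in the reactant: `CN(C)C(=O)c1ccc(-[c:7]2[n:8][n:9][n:6](C)[n:4]2)o1>>CN(C)C(=O)c1ccc([C:7]#[N+:4][N-:6]C)o1.[N:8]#[N:9]`.

The step drawn here, read from left to right, is a loss of dinitrogen from a 2,5-disubstituted tetrazole to a nitrile imine.

The reactant is neutral and has two rings joined by a single bond. One ring is a furan. Both carbons bonded to its oxygen are substituted: one carries the dimethylamide group through the carbonyl carbon, the other carries C7. The second ring is the tetrazole, five-membered, made of C7 and four nitrogens, running C7, N8, N9, N6, N4 and back to C7. C7 bears the furan carbon as its substituent, and its ring neighbours are N8 and N4. N6 bears the methyl group and is bonded to N9 and N4. N4, N8 and N9 carry no substituent.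

Note the split: cutting C7-N8 and N6-N9 opens the tetrazole at two places and divides its atoms into two sets. N8 and N9 are one set and leave as dinitrogen, with N9-N8 drawn as a triple bond. C7, N4 and N6 are the other set and stay on the furan as an open chain. What is new in that chain is the triple bond C7-N4, the formal positive charge on N4 and the formal negative charge on N6, which still bears its methyl group. N4-N6 links the two charged atoms. The furan ring and the dimethylamide group have no bond on the list of changes.

Counted from the minimum at the reactant end of the path; in this class one molecule passes through the saddle point; all at B3LYP-D3(BJ)/def2-SVP, geometries and harmonic frequencies too, as an ideal gas at 298.15 K and 1 atm. Added here are the changes in zero-point energy and thermal enthalpy and the entropy term, which is minus the temperature times the change in entropy. This reaction's barrier: 44.0 kcal/mol in electronic energy, 39.3 kcal/mol in free energy; the correction is -4.7 kcal/mol. The entropy term alone comes to -1.6 kcal/mol: a single molecule keeps its translation and nearly all its rotation on the way to the saddle point. 56 reactions counted for the class: a median correction of -4.3 kcal/mol, four in five between -4.9 kcal/mol and -3.9 kcal/mol; here it lies inside that range. For a further reaction of the class: its electronic barrier less 4.3 kcal/mol, margin 0.6 kcal/mol: enough in at least four of five counted reactions. Here: 44.0 kcal/mol less 4.3 kcal/mol leaves 39.7 kcal/mol, against 39.3 kcal/mol computed: 0.4 kcal/mol apart, inside the margin.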